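`CCOC(=O)/[CH:1]=[CH:2]\[CH2:8][N:7]=[N+:9]=[N-:6]`

What changes in this azide rearrangement when the group on C1 goes from tert-butyl to ethoxycarbonyl?

Start with the bonds that have to be made and broken: in the ethoxycarbonyl member, drawn as `CCOC(=O)/[CH:1]=[CH:2]\[CH2:8][N:7]=[N+:9]=[N-:6]>>CCOC(=O)[C@@H:1]([CH:2]=[CH2:8])[N:6]=[N+:9]=[N-:7]`, N6-C1 forms and N7-C8 breaks, in the same step. In the tert-butyl member, `CC(C)(C)/[CH:1]=[CH:2]\[CH2:8][N:7]=[N+:9]=[N-:6]>>CC(C)(C)[C@H:1]([CH:2]=[CH2:8])[N:6]=[N+:9]=[N-:7]`, the same two bonds are at stake. Along the carbon chain, C2-C1 drops to a single bond and C8-C2 rises to a double bond, so the azide group ends up on C1.

Now look at where the change sits. The varied group is bonded to C1, an atom that gains a bond, and C8, the atom that loses one, lies at the other end of the three-carbon chain. Two questions are open. How high is the barrier in each member? And how do the two bonds look at each transition state?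

Take the barrier. Unless something else is named, an energy here is an electronic energy at ωB97M-V/def2-TZVP on geometries from B3LYP-D3(BJ)/def2-SVP in the gas phase, and a barrier is counted from the reactant at its lowest located minimum. In the calculation, going from the tert-butyl member to the ethoxycarbonyl member raises the barrier in electronic energy above the reactant at its lowest located minimum at ωB97M-V/def2-TZVP//B3LYP-D3(BJ)/def2-SVP in the gas phase by 2.1 kcal/mol, from 26.4 kcal/mol to 28.5 kcal/mol.

Now the transition states. The varied group stands on C1. The bond to ask about next is N6-C1. How long is it in each member? In the optimised structures, N6-C1 at the transition state of the tert-butyl member, 2.15 Å, is longer than that bond at the transition state of the ethoxycarbonyl member, 2.07 Å. Then the bond that breaks: how long is N7-C8? Here N7-C8 at the transition state of the ethoxycarbonyl member, 2.15 Å, is longer than that bond at the transition state of the tert-butyl member, 2.10 Å. Each member can also be read on its own. N6-C1 at the transition state of the tert-butyl member, 2.15 Å, is longer than N7-C8, 2.10 Å, whereas N6-C1 at the transition state of the ethoxycarbonyl member, 2.07 Å, is shorter than N7-C8, 2.15 Å.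

Lengths are one measure and bond orders another. The bond orders are of Wiberg's kind, in the IAO basis, at B3LYP-D3(BJ)/def2-SVP. Which of the two bonds has come further in each member? N7-C8 is further along than N6-C1 at the transition state of the tert-butyl member, and at the transition state of the ethoxycarbonyl member, N7-C8 is further along than N6-C1. What about overall progress and evenness? The two members are about the same in the mean share of their change in bond order that the two forming and breaking bonds have made and the synchronicity, all at the transition state. As for the place on the path, the transition state is central in both members.

Where does each member end up? By the calculation, the reaction energy in electronic energy between the separate, relaxed molecules of the two sides at ωB97M-V/def2-TZVP//B3LYP-D3(BJ)/def2-SVP in the gas phase for the ethoxycarbonyl member, 2.6 kcal/mol, is higher than that for the tert-butyl member, -4.3 kcal/mol.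

Does the N6-C1 distance at the transition state go along with the barrier here?

In this pair the lower barrier in electronic energy above the reactant at its lowest located minimum at ωB97M-V/def2-TZVP//B3LYP-D3(BJ)/def2-SVP in the gas phase goes with the longer N6-C1 distance at the transition state.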